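Which of the numbers quoted for one saddle point is really "the barrier" of this step?

Start with the drawing: `CC(C)/[CH:2]=[CH:4]\[O:5][CH2:7][C:3]#[CH:8]>>CC(C)[C@H:2]([CH:8]=[C:3]=[CH2:7])[CH:4]=[O:5]`. C2 carries the isopropyl group and is double-bonded to C4, and C4 is bonded to O5. O5 is bonded to the methylene carbon C7, C7 to the alkyne carbon C3, and C3 to the terminal carbon C8. Reading the two sides, C2-C8 forms and O5-C7 breaks. C4-O5 rises to a double bond and C2-C4 drops to a single bond. C7-C3 rises to a double bond and C3-C8 drops to a double bond. The reacting atoms form a ring of six atoms at the transition state.

The step drawn here, read from left to right, is a propargyl Claisen-type [3,3]-sigmatropic rearrangement to an allene.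

From these structures the forecaster reasoned that the alkyne would have to bend toward an allene geometry. That bending should cost a little more than the allylic case. The forecaster thought the new carbonyl double bond should bring a strong gain. It reasoned that trading an alkyne for an allene would offset part of that gain, so the step should be less exothermic than the allylic case but still clearly downhill.

Before the first number, note that the level is ωB97M-V/def2-TZVP//B3LYP-D3(BJ)/def2-SVP in the gas phase and the energies are given in electronic energy, unless something else is named; a barrier is counted from the reactant at its lowest located minimum. The calculation assigns the saddle point a barrier of 31.5 kcal/mol in electronic energy above the reactant at its lowest located minimum at ωB97M-V/def2-TZVP//B3LYP-D3(BJ)/def2-SVP in the gas phase. Concerning that height, the blind forecast of 33.0 kcal/mol for the barrier in electronic energy above the reactant at its lowest located minimum at ωB97M-V/def2-TZVP//B3LYP-D3(BJ)/def2-SVP in the gas phase was 1.5 kcal/mol too high, which counts as a hit.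

Now walk through the kinds of energy, one at a time. Zero-point energy comes in next and yields a barrier of 29.9 kcal/mol in electronic energy with zero-point energy above the reactant at its lowest located minimum at ωB97M-V/def2-TZVP//B3LYP-D3(BJ)/def2-SVP in the gas phase. Enthalpy brings a barrier of 29.4 kcal/mol in enthalpy above the reactant at its lowest located minimum at ωB97M-V/def2-TZVP//B3LYP-D3(BJ)/def2-SVP in the gas phase. The harmonic treatment of free energy arrives at a barrier of 32.2 kcal/mol in free energy (harmonic, 1 atm) above the reactant at its lowest located minimum at ωB97M-V/def2-TZVP//B3LYP-D3(BJ)/def2-SVP in the gas phase.

The treatment of low modes after Grimme gives each vibration an entropy between that of a harmonic oscillator and that of a free rotor, closer to the rotor the softer the vibration, while zero-point energy and enthalpy stay harmonic. With that treatment, the saddle point has a barrier of 31.0 kcal/mol in free energy (low modes after Grimme, 1 atm) above the reactant at its lowest located minimum at ωB97M-V/def2-TZVP//B3LYP-D3(BJ)/def2-SVP in the gas phase. The change of standard state brings a barrier of 31.0 kcal/mol in free energy (low modes after Grimme, 1 M) above the reactant at its lowest located minimum at ωB97M-V/def2-TZVP//B3LYP-D3(BJ)/def2-SVP in the gas phase. Its harmonic counterpart is a barrier of 32.2 kcal/mol in free energy (harmonic, 1 M) above the reactant at its lowest located minimum at ωB97M-V/def2-TZVP//B3LYP-D3(BJ)/def2-SVP in the gas phase.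

So much for the climb; now for where the step leads. The path has a -23.9 kcal/mol reaction energy in electronic energy between the minima at the two ends of the path at B3LYP-D3(BJ)/def2-SVP in the gas phase. The same two ends carry a -22.4 kcal/mol reaction energy in electronic energy between the minima at the two ends of the path at ωB97M-V/def2-TZVP//B3LYP-D3(BJ)/def2-SVP in the gas phase. Last comes a -23.2 kcal/mol reaction energy in electronic energy between the separate, relaxed molecules of the two sides at ωB97M-V/def2-TZVP//B3LYP-D3(BJ)/def2-SVP in the gas phase. The blind forecast of -12.0 kcal/mol for the reaction energy in electronic energy between the separate, relaxed molecules of the two sides at ωB97M-V/def2-TZVP//B3LYP-D3(BJ)/def2-SVP in the gas phase was 11.2 kcal/mol too high.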